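A: Take `C/[C:6](=[CH:3]/[CH-:5][N+:10](c1cccnc1)=[CH2:8])[CH3:9]>>C[C:6](/[CH:3]=[CH:5]\[N:10](c1cccnc1)[CH3:8])=[CH2:9]`: H9-C8 forms and H9-C9 breaks.

B: And around those two bonds?

A: C9 starts as a methyl carbon on C6, which also carries a second methyl group. C8 is the methylene carbon, double-bonded to N10, and N10 carries the pyridine ring. As drawn, N10 has a formal positive charge and C5 a formal negative one. On the product side, C9-C6 rises to a double bond and C3-C5 rises to a double bond. C6-C3 drops to a single bond, and N10-C8 drops to a single bond.

As drawn, from left to right, this step is a [1,6] shift of hydrogen from a methyl group, cis to the dipole on the far carbon of the vinyl group, to the methylene end of a vinyl azomethine ylide, giving an N-methyl-1-aminodiene.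

B: So H9 passes from one end of the chain C9, C6, C3, C5, N10, C8 to the other. What does the saddle point look like?

A: The optimised structure has 1.56 Å for H9-C8 and 1.25 Å for H9-C9 at the transition state. For scale, the two ends of the path have H9-C9 measuring 1.12 Å at the reactant end of the path and H9-C8 measuring 1.10 Å at the product end of the path.

B: How far has each bond come, and where does that place the saddle point?

A: Here bond orders are Wiberg bond orders in the IAO basis and charges are IAO charges, at B3LYP-D3(BJ)/def2-SVP. The saddle point has H9-C8 with a bond order of 0.32 at the transition state and H9-C9 with a bond order of 0.62. In the calculation, H9-C8 has made 29% of its change in bond order, and H9-C9 has made 31% of its change in bond order. H9-C9 and H9-C8 are about equally far along at the transition state. The saddle point is early, and along the path the bonds change in one stage.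

B: And the chain between the two carbons?

A: Its bonds stand at C3-C5 with a bond order of 1.40 at the transition state and C6-C3 with a bond order of 1.46. The bonds at its ends stand at C9-C6 with a bond order of 1.24 and N10-C8 with a bond order of 1.21.

B: Does the travelling hydrogen carry charge with it? What happens on the carbon that receives it?

A: The computed values for the hydrogen are 0.13 e on H9 at the reactant end of the path and 0.14 e on H9 at the transition state. The receiving carbon has -0.35 e on C8 at the reactant end of the path and -0.32 e on C8 at the transition state.

B: Now the energies. How high is the climb?

A: Unless something else is named, an energy here is an electronic energy at ωB97M-V/def2-TZVP on geometries from B3LYP-D3(BJ)/def2-SVP in the gas phase and a barrier is counted from the reactant at its lowest located minimum. The calculation gives a 5.9 kcal/mol barrier above the reactant at its lowest located minimum, in electronic energy at ωB97M-V/def2-TZVP//B3LYP-D3(BJ)/def2-SVP in the gas phase.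

B: And where does the step end?

A: It ends with a reaction energy of -30.1 kcal/mol between the reactant and the product, each at its lowest located minimum, in electronic energy at ωB97M-V/def2-TZVP//B3LYP-D3(BJ)/def2-SVP in the gas phase.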